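A: Two molecules, one step: `C(O)(=O)/[CH:6]=[CH:9]/c1ccc(cc1CC1CC1)O[C@H](c1c(Cl)c(F)ccc1Cl)C.[CH:8]1C[CH:4]=[CH:3][CH:7]=1>>Clc1c(c(Cl)ccc1F)[C@@H](Oc1cc(CC2CC2)c(cc1)[C@H:9]1[C@@H:6]([C@@H:4]2[CH:3]=[CH:7][C@H:8]1C2)C(=O)O)C`. The forecaster saw the drawings, the changing bonds, the method and the questions, and no number. The forecaster reasoned that the acid group was the only real activating group.

B: Which end of the alkene should that favour?

A: The forecaster reasoned that the acid would make C9 the more electrophilic terminus. It expected negative charge to be best held at C6, which would favour advancing C9-C8.

B: What might weaken that preference?

A: The forecaster argued that the alkoxy group on the aryl ring would push density toward the alkene. That should reduce the electrophilicity of C9. The cyclopropylmethyl group was thought to encourage the ring to twist. The forecaster expected only moderate asynchrony, with C9-C8 the shorter of the two forming bonds and C6-C4 the longer.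

B: And what should the barrier look like?

A: The forecaster judged the alkene to be only modestly activated, with a single acceptor and a donor-substituted aryl group. It reasoned that the reaction would have to give up the conjugation of the alkene with both the ring and the acid. It expected the aryl substitution to add to the barrier of an unsubstituted acrylic dienophile.

B: Before the numbers, what does the drawing itself demand?

A: C9-C8 and C6-C4 form. C9-C6, C8-C7 and C3-C4 each drop to a single bond, and C7-C3 becomes a double bond. In the product the acid group stays on C6 and the aryl ring on C9.

B: What does the calculation say about the step?

A: The reaction is a Diels-Alder reaction. Both geometries and energies are those of OrbMol v2 (a neural network potential). The potential stands in for ωB97M-V/def2-TZVPD. A small network trained on similar steps at the potential's target DFT level corrected both geometries and energies. Gas-phase electronic energy is meant, measured from the complex of both partners.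

B: How high is the barrier?

A: The calculation gives a barrier of 20.3 kcal/mol. The blind forecast of 23.0 kcal/mol for the barrier proved 2.7 kcal/mol too high. Only one starting conformer and arrangement of the partners was followed.

B: And the energy of the step as a whole?

A: The step comes with a -18.0 kcal/mol reaction energy, from the first minimum to the last.

B: How far have the new bonds come at the saddle point?

A: GFN2-xTB provided charges and Wiberg bond orders. The saddle point has a bond order of 0.36 for C9-C8 in the transition state and a bond order of 0.29 for C6-C4.

B: What about the bonds of the alkene and the diene?

A: The alkene bond shows a bond order of 1.40 for C9-C6. The cyclopentadiene carbons show a bond order of 1.44 for C8-C7, a bond order of 1.41 for C7-C3 and a bond order of 1.46 for C3-C4.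

B: What lengths do the new bonds reach in the product?

A: The product has C9-C8 at 1.57 Å at the path's product end and C6-C4 at 1.57 Å at the product end of the path.

B: Now the transition state, and C9-C8 to begin with.

A: The computed structure shows C9-C8 measuring 2.13 Å in the transition state. The forecast of 2.15 Å for C9-C8 ended up 0.02 Å too long.

B: And its partner?

A: The same structure has a C6-C4 separation of 2.25 Å in the transition structure. The forecast of 2.30 Å for C6-C4 lay 0.05 Å too long. The carbonyl group on the alkene lies under the diene (endo), and the other approach is not told here.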